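`CCC[C@:4]1(CC)[CH2:8][C:1](=O)[O:6]1`

You are after the bonds between C4, C8, C1 and O6 that have to be made and broken; read them off the drawing: `CCC[C@:4]1(CC)[CH2:8][C:1](=O)[O:6]1>>CCC[C:4](CC)=[O:6].O=[C:1]=[CH2:8]`. As drawn, from left to right, this step is a [2+2] cycloreversion of a beta-lactone to a ketene and a carbonyl compound.

Which bonds go? C8-C4 breaks, and O6-C1 breaks. What is new on the product side? No new pair of atoms is joined, but C8-C1 rises to a double bond, and C4-O6 rises to a double bond.

What do you have on the left? One molecule, a beta-lactone, built on a four-membered ring. Its ring atoms are C4, the methylene carbon C8, the carbonyl carbon C1 and the ring oxygen O6. C4 carries a propyl group and an ethyl group, and it is drawn with a defined configuration. C1 carries the carbonyl oxygen outside the ring.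

And on the right? Two molecules. One is a ketone, with C4 as its carbonyl carbon and O6 as its carbonyl oxygen; C4 has three neighbours there, and the drawn configuration is gone. The other is the ketene, in which C1 stands between its oxygen and the methylene end C8.

Both levels are run on one set of geometries, from B3LYP-D3(BJ)/def2-SVP; electronic energies in the gas phase are used throughout; each reaction energy is taken between the separate, relaxed molecules of the two sides. This step's reaction energy is 27.0 kcal/mol at M06-2X/def2-TZVP and 28.5 kcal/mol at ωB97M-V/def2-TZVP; the shift is +1.5 kcal/mol. For this class (167 counted steps), the same change of level shifts the reaction energy by +1.6 kcal/mol in the median, by +1.0 kcal/mol to +2.1 kcal/mol in eight of ten; among those counted, this step lies inside that span. As to a further step of the class, the class's rule gives its reaction energy at ωB97M-V/def2-TZVP as the one at M06-2X/def2-TZVP plus 1.6 kcal/mol; the margin is 0.6 kcal/mol, as far as that span reaches from the median; it is the shift's spread that the margin measures: how near either level comes to the true value is another matter. For this step the rule yields 27.0 kcal/mol plus 1.6 kcal/mol, that is 28.6 kcal/mol, where ωB97M-V/def2-TZVP gives 28.5 kcal/mol, 0.1 kcal/mol away, inside the margin.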